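Start with what sits around the reacting atoms. In `Br[c:9]1o[cH:2][cH:8][cH:3]1` the five-membered ring holds one oxygen, and both carbons next to that oxygen take part: C9 carries the bromine, C2 carries only a hydrogen. Between them run C3 and C8, each with a hydrogen. The partner is `C1CC1[CH:7]=[O:6]`, an aldehyde whose carbonyl carbon C7 bears a cyclopropyl ring and a hydrogen, with O6 as the carbonyl oxygen.

The product is `Br[C@:9]12O[C@H:2]([CH:8]=[CH:3]1)[O:6][C@H:7]2C1CC1`. C9-C7 forms and C2-O6 forms, so the brominated carbon ends up bonded to the carbon that holds the cyclopropyl ring, and the unsubstituted carbon C2 now sits between two oxygens. C7-O6 drops to a single bond. C9-C3 drops to a single bond, C8-C2 drops to a single bond, and C3-C8 rises to a double bond. The ring oxygen of the starting heterocycle stays where it was and becomes a bridge between C9 and C2.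

At the saddle point the reacting atoms form a ring of six atoms, and the approach is the exo one. That saddle point, and the minima on both sides of it, were optimised at B3LYP-D3(BJ)/def2-SVP in the gas phase; every other level named below is a single point on those geometries.

How high is the climb, and how does the number read from one level to the next? What does the reaction energy come to at each of them? A word on conventions before any energy: barriers are counted from the separated molecules; unless something else is named they are given in electronic energy, in the gas phase, at B3LYP-D3(BJ)/def2-SVP.

For the climb itself, on the geometries optimised at B3LYP-D3(BJ)/def2-SVP, the saddle point's and those of the minima on both sides, the barrier in electronic energy above the separated molecules in the gas phase comes to 27.1 kcal/mol at B3LYP-D3(BJ)/def2-SVP, 33.7 kcal/mol at B3LYP/6-31G(d), 30.2 kcal/mol at B3LYP-D3(BJ)/def2-TZVP, 28.0 kcal/mol at ωB97M-V/def2-TZVP and 31.6 kcal/mol at ωB97X-D/def2-TZVP.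

Now the two sides of the equation. At the geometry's own level the result is a reaction energy in electronic energy between the separate, relaxed molecules of the two sides at B3LYP-D3(BJ)/def2-SVP in the gas phase that comes to 6.5 kcal/mol. Next in the list stands a reaction energy in electronic energy between the separate, relaxed molecules of the two sides at B3LYP/6-31G(d)//B3LYP-D3(BJ)/def2-SVP in the gas phase that comes to 12.8 kcal/mol. Then comes a reaction energy in electronic energy between the separate, relaxed molecules of the two sides at B3LYP-D3(BJ)/def2-TZVP//B3LYP-D3(BJ)/def2-SVP in the gas phase that comes to 11.2 kcal/mol. After that the calculation gives a reaction energy in electronic energy between the separate, relaxed molecules of the two sides at ωB97M-V/def2-TZVP//B3LYP-D3(BJ)/def2-SVP in the gas phase that comes to 1.9 kcal/mol. The remaining entry is a reaction energy in electronic energy between the separate, relaxed molecules of the two sides at ωB97X-D/def2-TZVP//B3LYP-D3(BJ)/def2-SVP in the gas phase that comes to 6.8 kcal/mol.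

Back to the climb, and to each level against the geometry's own, in the same order. Set against B3LYP-D3(BJ)/def2-SVP, B3LYP/6-31G(d)//B3LYP-D3(BJ)/def2-SVP raises the barrier, counted from the separated molecules, by 6.6 kcal/mol, both in electronic energy in the gas phase. Set against B3LYP-D3(BJ)/def2-SVP, B3LYP-D3(BJ)/def2-TZVP//B3LYP-D3(BJ)/def2-SVP raises the barrier, counted from the separated molecules, by 3.1 kcal/mol, both in electronic energy in the gas phase. Set against B3LYP-D3(BJ)/def2-SVP, ωB97M-V/def2-TZVP//B3LYP-D3(BJ)/def2-SVP moves the barrier, counted from the separated molecules, by 0.9 kcal/mol, which counts as about the same, both in electronic energy in the gas phase. Set against B3LYP-D3(BJ)/def2-SVP, ωB97X-D/def2-TZVP//B3LYP-D3(BJ)/def2-SVP raises the barrier, counted from the separated molecules, by 4.5 kcal/mol, both in electronic energy in the gas phase.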